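`C=[C:9](C[C:7](O)=[O:3])/[N:4]=[N:2]\[H]`

Three groups surround the carbon C9 in the reaction `C=[C:9](C[C:7](O)=[O:3])/[N:4]=[N:2]\[H]>>C=[C:9]1C[C:7]1(O)[OH:3].[N:2]#[N:4]`: the nitrogen chain that starts at N4, a terminal methylene group held by a carbon-carbon double bond, and a methylene link that leads on to C7. N4 is doubly bonded to N2, and N2 carries the hydrogen H2. C7 is the carbon of a carboxylic acid group: it bears a hydroxyl group and the doubly bonded oxygen O3. One methylene carbon separates C7 from C9, and no bond joins these two atoms in the reactant. The right-hand side of the reaction shows two molecules: dinitrogen, and a three-membered carbon ring that carries the terminal methylene group on one corner and two hydroxyl groups on another.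

Two bonds must form and two must break. C7-C9 forms and closes the ring, while O3-H2 forms and turns the doubly bonded oxygen into a hydroxyl oxygen. C9-N4 breaks and releases the nitrogen unit, and N2-H2 breaks and takes the hydrogen off nitrogen. In the same step, N4-N2 rises to a triple bond and C7-O3 drops to a single bond. The six atoms H2, N2, N4, C9, C7 and O3 make up the ring of the transition state. Three questions are open. Where on the path does the transition state lie? How high is the barrier? Do the bonds change together or one after the other?

Unless something else is named, an energy here is an electronic energy at B3LYP-D3(BJ)/def2-SVP in the gas phase, and a barrier is counted from the minimum at the reactant end of the path. Throughout, the bond orders are of Wiberg's kind, in the IAO basis. Along the path, the four bonds that form or break are the ones to watch. In the calculation, 1% into the stretch of the path in which the bonds change, the electronic energy at B3LYP-D3(BJ)/def2-SVP in the gas phase stands at 18.1 kcal/mol above the minimum at the reactant end of the path; C7-C9 is 2.34 Å long (bond order 0.03), O3-H2 is 1.73 Å long (0.07), C9-N4 is 1.55 Å long (0.99), N2-H2 is 1.04 Å long (0.84).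

Next in view is the top of the energy profile, with the same four bonds in the reacting ring. 49% into that stretch the energy stands at 47.9 kcal/mol; C7-C9 is 2.09 Å long (bond order 0.30), O3-H2 is 1.16 Å long (0.45), C9-N4 is 2.15 Å long (0.40), N2-H2 is 1.30 Å long (0.42). The point at 49% of that stretch is not the path's end: its energy stands 46.2 kcal/mol above the minimum at the product end of the path. The calculation gives a 1.7 kcal/mol reaction energy in electronic energy between the minima at the two ends of the path at B3LYP-D3(BJ)/def2-SVP in the gas phase.

Where, then, does the transition state lie? The transition state lies at 49% of the stretch of the path in which the bonds change, and judged by how far the bond changes have come, the transition state is central.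

How high is the barrier? The path has a barrier in electronic energy above the minimum at the reactant end of the path at B3LYP-D3(BJ)/def2-SVP in the gas phase that comes to 47.9 kcal/mol. Beside it stands a barrier in electronic energy above the minimum at the reactant end of the path at ωB97M-V/def2-TZVP//B3LYP-D3(BJ)/def2-SVP in the gas phase that comes to 53.1 kcal/mol.

Do the bonds change together or one after the other? As for the profile, the path runs in one stage. Of the two bonds that break, C9-N4 is half changed at 44% of the stretch of the path in which the bonds change, and N2-H2 is half changed at 48% of that stretch. Of the two bonds that form, C7-C9 is half changed at 58% of that stretch, and O3-H2 is half changed at 48% of that stretch.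

How do the bonds stand against one another at the transition state? O3-H2 is further along than C7-C9 at the transition state, and at the transition state, C7-C9 is less advanced than C9-N4. For the two bonds to the hydrogen, N2-H2 and O3-H2 are about equally far along at the transition state. On the same geometries the more reliable ωB97M-V/def2-TZVP gives this step a reaction energy of -6.3 kcal/mol. In electronic energy the step is therefore downhill, not uphill.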